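`CC/[CH:1]=[N+:5](/C)[O-:6].C[CH:9]=[CH2:2]>>CC[C@@H:1]1[N:5](C)[O:6][C@H:9](C)[CH2:2]1`

`CC/[CH:1]=[N+:5](/C)[O-:6].CO[CH:9]=[CH2:2]>>CC[C@H:1]1[N:5](C)[O:6][C@@H:9](OC)[CH2:2]1`

Read from left to right, both reactions drawn here are of one class: each is a 1,3-dipolar cycloaddition of a nitrone to an alkene.

The single change between the two structures sits on C9 of the alkene: the methyl member carries a methyl group there, and the methoxy member carries a methoxy group, bonded to C9 through its oxygen. The nitrone partner is the same in both reactions. Its C1 bears an ethyl group and one hydrogen and is double-bonded to N5; N5 carries a methyl group and a formal positive charge; O6, bonded to N5, carries the formal negative charge. The alkene partner is propene in the methyl member and methyl vinyl ether in the methoxy member, and its other alkene carbon, C2, is a plain methylene end. In both reactions two new bonds form, C1-C2 and O6-C9. C1-N5 drops to a single bond, and C2-C9 drops to a single bond. The varied group stands directly on C9, an atom that gains a bond to O6. Each product is a neutral, saturated five-membered ring running from C1 through N5, O6, C9 and C2 back to C1, with an ethyl group on C1, a methyl group on N5 and the varied group on C9.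

The geometries come from B3LYP-D3(BJ)/def2-SVP for both levels; two barriers that lie 1.0 kcal/mol or less apart count as too close to call; the two barriers have the same kind of zero: the separated molecules; the kind of energy and the medium stay the same throughout: electronic energy, in the gas phase.

At B3LYP-D3(BJ)/def2-SVP the barrier is 8.5 kcal/mol for the methyl member and 7.2 kcal/mol for the methoxy member; the gap is 1.3 kcal/mol, and the lower barrier is the methoxy member's.

The methyl member comes to a barrier of 13.3 kcal/mol at B3LYP-D3(BJ)/def2-TZVP, the methoxy member to one of 12.4 kcal/mol: the two lie 0.9 kcal/mol apart, too close to call.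

Set against B3LYP-D3(BJ)/def2-SVP, B3LYP-D3(BJ)/def2-TZVP moves the methyl member's barrier by +4.8 kcal/mol and the methoxy member's by +5.2 kcal/mol: the gap (the methoxy member's barrier less the methyl member's) goes from -1.3 kcal/mol to -0.9 kcal/mol and so moves by 0.4 kcal/mol.

Over 348 counted pairs, made of 443 reactions of this class, barriers move by 5.6 kcal/mol in the median, gaps by 0.5 kcal/mol, each taken without its sign; in eight of ten pairs the gap moves by 1.0 kcal/mol at most; 252 of the pairs have a gap that is called at B3LYP-D3(BJ)/def2-SVP: at B3LYP-D3(BJ)/def2-TZVP the order is kept in 223 of these, turned round in 2 and too close to call in 27; the class's count takes in this pair too.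

Should a further pair of this class come up, the gap at B3LYP-D3(BJ)/def2-SVP stands for the gap at B3LYP-D3(BJ)/def2-TZVP, give or take 1.0 kcal/mol in eight cases of ten; the barriers themselves move at least twice as far: 5.6 kcal/mol in the median against 0.5 kcal/mol; the 1.0 kcal/mol comes from the spread of the gaps' moves and says nothing of the error of either level.

With 0.4 kcal/mol, the move of this pair's gap lies within the allowance of 1.0 kcal/mol; the methoxy member has the lower barrier at B3LYP-D3(BJ)/def2-SVP; at B3LYP-D3(BJ)/def2-TZVP the two are too close to call.

How often such an estimate holds was counted on some computed cases of the class; for further cases it may hold less often.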